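Before any calculation, the forecaster could see the drawn reaction, `c1ccc([C:9]#[N+:3][CH2-:5])cc1.O=C[CH:7]=[CH2:8]>>O=C[C@@H:7]1[CH2:5][N:3]=[C:9](c2ccccc2)[CH2:8]1`, along with the bonds that change, the level, the medium and the question asked; the energies, lengths and charges of the calculation lay out of its sight. As drawn, from left to right, this step is a 1,3-dipolar cycloaddition of a nitrile ylide to an alkene. Partner A is `[CH2-:5][N+:3]#[C:9]c1ccccc1`, which bears N3, C5 and C9, and partner B is `[CH2:8]=[CH:7]C=O`, which bears C7 and C8. In partner A, N3 stands between the methylene end C5 and C9, which carries the phenyl ring. In partner B, C8 is the terminal carbon and C7 carries the aldehyde group. Two bonds form, C9-C8 and C5-C7, while C8-C7 drops to a single bond and C9-N3 drops from a triple to a double bond. The product, `O=C[C@@H]1CN=C(c2ccccc2)C1`, is a five-membered ring.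

The forecaster reasoned that the dipole would have a high filled orbital. It judged that conjugation with the carbonyl group would keep the alkene electron-poor and lower its empty orbital. Donation from the dipole into the alkene was expected to be the main interaction, and the barrier should be small once the partners were held in a complex. The forecaster concluded that so reactive a pair would reach an early transition state with both forming bonds long. The terminal carbon C8 was expected to be the easier end to reach, and the aldehyde-bearing C7 should be the harder one. The forecaster inferred that C9-C8 would be further along at the transition state and that C5-C7 would trail it.

The calculation locates a saddle point with a single imaginary frequency of 168i cm-1. In it, the aldehyde's carbonyl group lies s-trans to the reacting C8-C7 double bond. Along the reaction coordinate, C9-C8 makes up 48% of the stretching of the two forming bonds in the imaginary mode, and C5-C7 makes up 52% of the stretching of the two forming bonds in the imaginary mode.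

Energies are next: the level is ωB97M-V/def2-TZVP//B3LYP-D3(BJ)/def2-SVP in the gas phase, the energies are given in electronic energy and a barrier is counted from the complex of the two partners, unless something else is named. The climb comes out as a barrier of 3.2 kcal/mol at ωB97M-V/def2-TZVP//B3LYP-D3(BJ)/def2-SVP in the gas phase, in electronic energy, above the complex of the two partners. The blind forecast of 8.0 kcal/mol for the barrier in electronic energy above the complex of the two partners at ωB97M-V/def2-TZVP//B3LYP-D3(BJ)/def2-SVP in the gas phase came out 4.8 kcal/mol too high. The step as a whole carries a reaction energy of -72.0 kcal/mol at ωB97M-V/def2-TZVP//B3LYP-D3(BJ)/def2-SVP in the gas phase, in electronic energy, between the minima at the two ends of the path.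

Turning to the geometry, the optimised structure has a C9-C8 distance of 2.38 Å at the transition state. The forecast of 2.15 Å for C9-C8 came out 0.23 Å too short. The other new bond stands at a C5-C7 distance of 2.74 Å. The forecast of 2.35 Å for C5-C7 came out 0.39 Å too short. The closed ring has a C9-C8 distance of 1.52 Å at the product end of the path and a C5-C7 distance of 1.56 Å.

On the orbitals of the separate partners, the gap from the HOMO of partner B to the LUMO of partner A at B3LYP-D3(BJ)/def2-SVP, 5.6 eV, is larger than the gap from the HOMO of partner A to the LUMO of partner B at B3LYP-D3(BJ)/def2-SVP, 3.5 eV. Bond orders are Wiberg bond orders in the IAO basis and charges are IAO charges, at B3LYP-D3(BJ)/def2-SVP. As for the charge that crosses between the two molecules, partner A has given up 0.20 e of charge at the transition state, and partner B has taken up 0.20 e of charge at the transition state. The forming bonds appear in the saddle structure as C9-C8 with a bond order of 0.25 at the transition state and C5-C7 with a bond order of 0.13. The bonds already present in the partners include C8-C7 with a bond order of 1.64 and C5-N3 with a bond order of 1.53. The same structure has a synchronicity of 0.71 at the transition state. Measured along the path, C9-C8 has made 21% of its change in bond order at the transition state, and C5-C7 has made 11% of its change in bond order. The two forming bonds have made 16% of their change in bond order on average. The blind forecast that the transition state would be early holds: this is an early transition state.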